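`Clc1cccc([N+:9](=[CH2:4])[CH-:5]/[CH:10]=[CH:2]\[CH3:3])c1`

The bond H3-C4 has to form and the bond H3-C3 has to break in `Clc1cccc([N+:9](=[CH2:4])[CH-:5]/[CH:10]=[CH:2]\[CH3:3])c1>>Clc1cccc([N:9]([CH3:4])/[CH:5]=[CH:10]\[CH:2]=[CH2:3])c1`.

As drawn, from left to right, this step is a [1,6] shift of hydrogen from a methyl group, cis to the dipole on the far carbon of the vinyl group, to the methylene end of a vinyl azomethine ylide, giving an N-methyl-1-aminodiene.

What sits at the reacting atoms of the reactant, `[CH2:4]=[N+:9]([CH-:5]/[CH:10]=[CH:2]\[CH3:3])c1cccc(Cl)c1`? N9 bears a formal positive charge. It is double-bonded to C4, single-bonded to C5, and joined to a phenyl ring that has a chlorine atom meta to N9. C4 is a methylene carbon with two hydrogens. C5 has one hydrogen and the formal negative charge, and it is linked to C10. C10 and C2 share a double bond, with C5 and C3 cis across it. C3 is a methyl carbon, and H3 is one of its three hydrogens.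

Which further bonds change in the drawing? N9-C4 drops to a single bond, and so does C2-C10. C10-C5 rises to a double bond, and so does C3-C2.

What is new in the product, `[CH2:3]=[CH:2]/[CH:10]=[CH:5]\[N:9]([CH3:4])c1cccc(Cl)c1`? C4 is now a methyl carbon bearing the former H3, and C3 is a methylene end with two hydrogens. N9 and C5 carry no formal charge. N9 and C2 stand cis across C10-C5.

The two barriers told here count from the reactant at its lowest located minimum; in this class one molecule passes through the saddle point; all at B3LYP-D3(BJ)/def2-SVP in the gas phase, the geometries and harmonic frequencies too.

Zero-point energy is what a molecule's vibrations keep at absolute zero; a barrier takes in its change from starting point to saddle point.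

This step's barrier is 5.1 kcal/mol in electronic energy and 3.7 kcal/mol with zero-point energy: a correction of -1.4 kcal/mol.

Over 127 counted steps of the class: a median correction of -1.6 kcal/mol, -2.1 kcal/mol to -1.2 kcal/mol for four in five; this step's correction lies inside that range.

Expect a further step's barrier with zero-point energy to be its electronic barrier less 1.6 kcal/mol, with a margin of 0.5 kcal/mol, as in at least four of five counted steps of the class.

Here: 3.5 kcal/mol with the median correction, 3.7 kcal/mol by the calculation: 0.2 kcal/mol apart, inside the margin.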